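The question is how far the barrier of the step `C=[CH:6][N@@H+:8]([C@H](C)N)[C-:9]=[CH2:5]>>C=[CH:6][C:9](=[CH2:5])[NH:8]C(C)N` differs between two kinds of calculation on one set of geometries, where this step stands among its class, and what to allow for on a next step of that class.

In this step a carbon-carbon bond forms and a carbon-nitrogen bond breaks; the steps of its class, steps that start from one molecule, taken from a public data set and computed anew, all share this pattern of bonds between the same elements. Membership goes by the changing bonds and by which of them share an atom, not by what else the molecule bears; the largest member has 10 non-hydrogen atoms.

N8 bears a formal positive charge and four substituents: a hydrogen, the vinyl carbon C6, the carbon C9, and a saturated carbon carrying a methyl group, an amino group and a hydrogen. C6 bears one hydrogen and a double bond to a methylene end. C9, bonded directly to N8, bears the formal negative charge, no hydrogen, and a double bond to the methylene carbon C5. The reactant is a single open-chain molecule, overall neutral, with opposite formal charges on the neighbouring atoms N8 and C9. In the step, N8-C6 breaks and C9-C6 forms, and the vinyl group passes from nitrogen to carbon. The product is an uncharged open-chain diene: the new C9-C6 bond links the two vinyl units, C9 now bears C6, N8 and the double bond to C5, and N8 is a secondary amine nitrogen bearing its hydrogen, C9 and the saturated carbon.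

Counted from the minimum at the reactant end of the path: electronic energies, gas phase, geometries from B3LYP-D3(BJ)/def2-SVP throughout. From M06-2X/def2-TZVP to ωB97M-V/def2-TZVP this step's barrier goes from 30.1 kcal/mol to 32.1 kcal/mol: by +2.0 kcal/mol. The class's own record, 155 steps computed alike: a median move of -0.4 kcal/mol, eight of ten from -1.3 kcal/mol to +1.2 kcal/mol: this step lies over the upper end of that span. The class's median move is small, -0.4 kcal/mol, so it is the allowance that counts; what carries over to a next step computed alike is the barrier at M06-2X/def2-TZVP plus the class's median, with an allowance of 1.6 kcal/mol, as an estimate of the barrier at ωB97M-V/def2-TZVP: the sum lay that near in eight of ten or more of the steps counted. If nothing is added, this step's barrier at M06-2X/def2-TZVP is 2.0 kcal/mol off the one at ωB97M-V/def2-TZVP; the sum with the median, 29.7 kcal/mol, is 2.4 kcal/mol off, outside the allowance; here the barrier at M06-2X/def2-TZVP taken as it is lies nearer than the sum. This step is one of the 155 steps counted.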